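`CC(c1ccc(cc1)NC(Nc1cc[c:6]([O:1]C)[c:2]([cH:5]1)-[c:8]1[n:3]([CH3:7])nc[c:4]1Br)=O)C` is compound P, and I start at its isopropyl group. That group sits on a benzene ring. I walk across the ring to the opposite carbon. A urea link leaves from there, and I follow it through both of its nitrogens to a second benzene ring. Along that ring I reach C2. C2-C8 joins this ring to a five-membered ring with two adjacent nitrogens, N3 among them. This is the bond I care about. Next to the axis of compound P, C5 bears a hydrogen, C6 bears a methoxy group, N3 bears a methyl group and C4 bears a bromine. The neural network potential OrbMol v2 provided energies and structures. I now turn the five-membered ring about its bond. In the flat form of compound P C6 lines up with N3, and C5 with C4. The twist of one ring against the other of compound P is about 60° in the form it leaves, 0° at the saddle and about 60° in the form it reaches.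

`C(=O)(c1n[n:9][c:14]2[c:12](-[c:10]3[c:15](ccc([cH:13]3)C)OC)[cH:16]ccc2c1N)NCCC` is compound Q. I start at the end of its propyl chain. The chain leads to an amide nitrogen, then to a carbonyl carbon. That carbon sits on a six-membered ring with two adjacent nitrogens, N9 among them. An amino group sits on the same ring. A benzene ring shares an edge with it, and I follow that ring to C12. C12-C10 leads out to a separate benzene ring, which also carries a methyl group. Around C12-C10 of compound Q, C15 bears a methoxy group, C13 bears a hydrogen, C14 belongs to a fused ring and C16 bears a hydrogen. Going through the plane brings C14 of compound Q past C13 and C16 past C15. In the form it leaves the twist of one ring against the other of compound Q is about 60°, at the saddle point 0°, in the form it reaches about 60°.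

`[O:18]([c:24]1cc(OC)c[c:20]([c:23]1-[n:17]1[cH:19]c(c2[c:21]1[n:22]c(C)cc2C)C#N)Br)C` is compound R. I start at the methoxy group opposite C23 on a benzene ring. I cross the ring to C23, and C23 is bonded to N17. N17 belongs to a five-membered ring with a nitrile group on it. That ring shares an edge with a six-membered ring holding N22 and two methyl groups. Of the four atoms beside the axis of compound R, C20 bears a bromine, C24 bears a methoxy group, C21 belongs to a fused ring and C19 bears a hydrogen. In the flat form of compound R C21 lines up with C24, and C19 with C20. The twist of one ring against the other of compound R is about 80° in the form it leaves, 5° in the transition state and about 80° in the form it reaches. Each shows the passage of two joined aromatic rings through one plane.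

How do the three barriers rank? The scale is gas-phase electronic energy, from the starting form. First I write down a climb of 16.3 kcal/mol to the saddle point for compound P. Next I write down a saddle point 10.5 kcal/mol above the start for compound Q. Last I write down a climb of 31.6 kcal/mol to the saddle point for compound R. One starting conformer of each molecule was followed.

I go back to the three saddle geometries. At the saddle point, where C6 of compound P meets N3, O1···H7 is down to 2.31 Å. Where C14 of compound Q passes C13, N9···H13 closes to 1.96 Å at the saddle point. Where C21 of compound R passes C24, N22···O18 closes to 2.52 Å at the saddle.

Now I compare each end with its start. The end of compound P lies at 0.1 kcal/mol against the start, which counts as level. End minus start of compound Q comes to 0.0 kcal/mol, and the two count as level. End minus start of compound R comes to 0.0 kcal/mol, and the two count as level.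

I line the three barriers up. The barriers rise in the order compound Q, compound P, compound R. I look once again at the three drawings. The molecules differ in more than the groups next to the axis. I look at the paths as well. One way over the top was computed per molecule, and others may exist. One last note goes beside my numbers. The potential approximates ωB97M-V in def2-TZVPD.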